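`C/[CH:1]=[C:4](C)/[CH:5]=[CH:9]\N`

C9-C1 has to be made, and C4-C1, C4-C5 and C5-C9 have to change their order, in `C/[CH:1]=[C:4](C)/[CH:5]=[CH:9]\N>>C[CH:1]1[CH:9](N)[CH:5]=[C:4]1C`. In this step, as in every member of its class, a carbon-carbon bond forms, a carbon-carbon single bond becomes a double bond and two carbon-carbon double bonds become single bonds; the members are steps that start from one molecule, all from a public data set and recomputed here. The sorting looks at the changing bonds and at which of them share an atom, at nothing beyond in the molecule; the members hold up to 10 non-hydrogen atoms.

The reactant is an open-chain diene. Its four reacting carbons run in a line from C1 through C4 and C5 to C9, with double bonds at C4-C1 and C5-C9 and a single bond at C4-C5. C1 bears a methyl group and one hydrogen, C4 a methyl group alone, C5 one hydrogen, and C9 an amino group and one hydrogen. The two ends of this line, C1 and C9, are the atoms that join, and C9-C1 is the new bond. C4-C1 drops to a single bond, C5-C9 drops to a single bond, and C4-C5 rises to a double bond. At the saddle point the reacting atoms form a ring of four atoms. The product is a cyclobutene, with a new four-membered carbon ring whose double bond lies at C4-C5. C1 is now a saturated ring carbon bearing the methyl group, C9 a saturated ring carbon bearing the amino group, and C4 an alkene carbon bearing its methyl group.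

Geometries from B3LYP-D3(BJ)/def2-SVP; on them electronic energies in the gas phase, barriers from the minimum at the reactant end of the path. +1.4 kcal/mol: by so much this step's barrier moves from B3LYP-D3(BJ)/def2-SVP, 48.5 kcal/mol, to ωB97M-V/def2-TZVP, 49.9 kcal/mol. Of its class 388 steps are computed alike: for them that move has a median of +1.2 kcal/mol, and eight of ten lie between -0.1 kcal/mol and +2.5 kcal/mol: this step lies inside that span. A median move of +1.2 kcal/mol is less than the scatter around it: the allowance counts for more than the median; the barrier at ωB97M-V/def2-TZVP of a next step computed alike is estimated by its barrier at B3LYP-D3(BJ)/def2-SVP with the class's median added, give or take 1.3 kcal/mol: of the steps counted, eight of ten or more bear that out. 1.4 kcal/mol is this step's miss with nothing added, 0.2 kcal/mol its miss with the median added (48.5 kcal/mol gives 49.7 kcal/mol, against 49.9 kcal/mol at ωB97M-V/def2-TZVP); the second is within the allowance. This step is one of the 388 steps counted.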